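The question is how high the barrier of the step `C[c:7]1[n:8][n:4](-c2cccc(-c3ccncc3)c2)[c:1](=O)[o:6]1>>C[C:7]#[N+:8][N-:4]c1cccc(-c2ccncc2)c1.O=[C:1]=[O:6]` lies and what its transition state looks like.

The forecaster could see the structures, the bonds that change, the level and the medium; it could see no number from the calculation. As drawn, from left to right, this step is a loss of carbon dioxide from a 1,3,4-oxadiazol-2(3H)-one to a nitrile imine.

The reactant is a five-membered ring. Going round it, C1 is bonded to N4 and O6, and C7 is bonded to N8 and O6, while N8 and N4 are bonded to each other. C1 carries a carbonyl oxygen, C7 a methyl group and N4 an aryl group, which itself bears a pyridine ring. C7-O6 and N4-C1 break in the same step. Carbon dioxide leaves with C1 and O6, and the other product is the chain of C7, N8 and N4, drawn with a positive formal charge on N8 and a negative one on N4.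

The forecaster reasoned that the two breaking bonds would differ in character. It reasoned that C7-O6 should stretch easily as C7 moved toward the triply bonded carbon of the nitrile imine. It expected N4-C1 to lag, stiffened by delocalization of the nitrogen lone pair into the carbonyl. The forecaster expected C7-O6 to be much more extended than N4-C1 at the transition state. It judged the transition state to be central, since one bond should be far along while the other should be only stretched. The forecaster based its barrier on the heating it thought this step would need. It expected the methyl and aryl groups to stabilize the developing dipole and keep the barrier from climbing further.

The calculation locates a saddle point with a single imaginary frequency of 350i cm-1. The path has a single stage.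

Take the bond between the methyl-bearing carbon and the ring oxygen: the reactant ring has C7-O6 at 1.36 Å at the reactant end of the path, and the saddle point has C7-O6 at 2.30 Å at the transition state. The forecast of 2.05 Å for C7-O6 is 0.25 Å shorter than the calculated value.

The bond from the aryl-bearing nitrogen to the carbonyl carbon starts from N4-C1 at 1.38 Å at the reactant end of the path and comes to N4-C1 at 1.77 Å at the transition state. The forecast of 1.75 Å for N4-C1 is 0.02 Å shorter than the calculated value and counts as a hit.

Lengths are one measure and bond orders another, and the charges are IAO charges and the bond orders are of Wiberg's kind, in the IAO basis, at B3LYP-D3(BJ)/def2-SVP. The two breaking bonds stand at a C7-O6 bond order of 0.15 at the transition state and an N4-C1 bond order of 0.53. Among the bonds that remain, the same structure has a C7-N8 bond order of 2.24, a C1-O6 bond order of 1.61 and an N8-N4 bond order of 1.24.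

The ring oxygen starts as O6 with a charge of -0.30 e at the reactant end of the path and appears at the saddle point as O6 with a charge of -0.49 e at the transition state. The same comparison for the nitrogen sets N4 with a charge of -0.05 e at the reactant end of the path beside N4 with a charge of -0.15 e at the transition state.

The next question is how far each bond has come. C7-O6 has covered 86% of the way to its product bond order, whereas N4-C1 has covered 54% of the way to its product bond order. At the transition state, C7-O6 is further along than N4-C1. On average the two breaking bonds stand at 70% of their change in bond order at the transition state. On the look of the transition state, the blind forecast that the transition state would be central does not hold: the transition state is late.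

The last question is the energy, and unless something else is named, an energy here is an electronic energy at ωB97M-V/def2-TZVP on geometries from B3LYP-D3(BJ)/def2-SVP in the gas phase, and a barrier is counted from the reactant at its lowest located minimum. The calculation gives a reaction energy of 48.7 kcal/mol in electronic energy between the separate, relaxed molecules of the two sides at ωB97M-V/def2-TZVP//B3LYP-D3(BJ)/def2-SVP in the gas phase. The climb to the transition state comes out as a 59.2 kcal/mol barrier in electronic energy above the reactant at its lowest located minimum at ωB97M-V/def2-TZVP//B3LYP-D3(BJ)/def2-SVP in the gas phase. The blind forecast of 38.0 kcal/mol for the barrier in electronic energy above the reactant at its lowest located minimum at ωB97M-V/def2-TZVP//B3LYP-D3(BJ)/def2-SVP in the gas phase lies 21.2 kcal/mol under the calculated value.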